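Start with the groups on the drawn reaction, `CO[C@@:3]12[CH:11]=[CH:7][C@@H:6]([C:1](=O)[O:8]1)[C:4](SC)=[CH:10]2>>CO[c:3]1[cH:11][cH:7][cH:6][c:4](SC)[cH:10]1.O=[C:1]=[O:8]`. The reactant, `CO[C@@:3]12[CH:11]=[CH:7][C@@H:6]([C:1](=O)[O:8]1)[C:4](SC)=[CH:10]2`, carries a methoxy group on C3, and C3 is one of its two bridgeheads. The other bridgehead, C6, bears a hydrogen. C3 also holds the ring oxygen O8, and C6 also holds C1, the carbonyl carbon. C1 and O8 are bonded to each other and make up one bridge. A methylthio group sits on C4, right next to C6. C10, which bears a hydrogen, is double-bonded to C4 and stands next to C3. On the other side, C11 and C7 each bear a hydrogen and share the other carbon-carbon double bond, with C11 next to C3 and C7 next to C6.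

As drawn, from left to right, this step is a retro-Diels-Alder loss of carbon dioxide from the bicyclic adduct of a 2-pyrone and an alkyne.

Now the account of the step. Three bridges of two atoms each span C3 and C6: C11 and C7, C10 and C4, O8 and C1. Set the O8 and C1 bridge aside and a six-membered carbon ring remains, running C3, C11, C7, C6, C4, C10. Two bonds break, C6-C1 and C3-O8. These are the two bonds that tie the oxygen-bearing bridge to the carbon ring, and no new connection between atoms appears in this step. C1 and O8 leave with the carbonyl oxygen as `O=[C:1]=[O:8]`, and C1-O8 rises to a double bond. The carbon ring stays behind as the product `CO[c:3]1[cH:11][cH:7][cH:6][c:4](SC)[cH:10]1`, a benzene ring. In that ring the methoxy group is still on C3 and the methylthio group is still on C4, with C10 and its hydrogen between them. C6 keeps its hydrogen and is now a ring carbon with three neighbours, C7, C4 and that hydrogen. C3 has three neighbours as well: C11, C10 and the methoxy oxygen. The two stereocentres of the reactant, C3 and C6, are gone in the product. All six carbon-carbon bonds of the ring are now drawn alike, including C7-C11 and C4-C10, the two that carried the double bonds in the reactant.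

Counted from the minimum at the reactant end of the path, the energies are electronic, at B3LYP-D3(BJ)/def2-SVP in the gas phase; how far a bond has come is measured by the share made of its change in Wiberg bond order from end to end of the path. The step has a barrier of 4.8 kcal/mol and a reaction energy of -52.3 kcal/mol. The saddle point in numbers: C6-C1 1.62 Å (bond order 0.79) and C3-O8 1.88 Å (bond order 0.45). At the saddle point the two breaking bonds have come 28% of their way on the mean; its class, 372 steps computed alike, has a median of 39%, with eight of ten from 36% to 41%: this step lies under the lower end of that span. Up to a reaction energy of -53.4 kcal/mol, their median, these steps make up the more downhill half, with saddle points at a median of 39%; the other half at 39%: within a point of each other: in this class the two halves do not part; this step is of the less downhill half. Three classes computed alike, in the order of their median reaction energies, each with that median and with the median of how far the bonds have come at its saddle points: this step's own class, 372 steps: -53.4 kcal/mol, 39%; 65 steps of the kind a 1,3-shift of boron from carbon to oxygen in an alpha-boryl ketone: -15.1 kcal/mol, 51%; 54 steps of the kind a [2+2] cycloreversion of a 4-alkylidene beta-lactone to two ketenes: +24.5 kcal/mol, 57%. Of every 100 steps of this step's class 0 have the bond in C6-C1's place further along at the saddle point, 83 the one in C3-O8's place, and in 17 the two are level or no call can be made; in this step C3-O8 is the further along. Within 3 points of the median of this step's class: there lie eight of ten or more of its steps, and so much a next step of the class has to allow for.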